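What can be read off the drawings before any energy is asked for? The diene `[CH2:9]=[CH:8]/[CH:5]=[CH:2]/C(F)(F)F` carries a trifluoromethyl group on its end carbon C2, while its other end, C9, is a plain methylene. The partner `[CH2:4]=[C:6](Br)C=O` bears both a bromine and an aldehyde group on C6, and its C4 is again a methylene. C9-C4 forms and C2-C6 forms, so a six-membered ring closes in the product `O=C[C@:6]1(Br)[CH2:4][CH2:9][CH:8]=[CH:5][C@@H:2]1C(F)(F)F`. C8-C5 rises to a double bond, while C9-C8, C5-C2 and C4-C6 drop to single bonds. At the transition state the reacting atoms make a ring of six, in the endo shape, with the aldehyde's carbonyl group s-cis to the reacting C4-C6 double bond.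

How high should the climb be? The forecaster reasoned that the trifluoromethyl group deactivates the diene, and it reasoned that the aldehyde and the bromine activate the other partner. It expected the contact of the two substituted carbons to add to the cost. For the reaction energy, the forecaster thought the trade of double bonds for single bonds would release energy, and it expected the neighbouring substituents in the ring to temper that release.

Before any value means anything, its convention has to be known: energies are given in electronic energy at ωB97M-V/def2-TZVP//B3LYP-D3(BJ)/def2-SVP in the gas phase, unless something else is named, and a barrier is counted from the separated molecules. For the saddle point the calculation finds a 17.0 kcal/mol barrier in electronic energy above the separated molecules at ωB97M-V/def2-TZVP//B3LYP-D3(BJ)/def2-SVP in the gas phase. On the height of the climb, the blind forecast of 19.0 kcal/mol for the barrier in electronic energy above the separated molecules at ωB97M-V/def2-TZVP//B3LYP-D3(BJ)/def2-SVP in the gas phase was 2.0 kcal/mol too high, which counts as a hit. What lies on the product side? The ring closure comes with a reaction energy in electronic energy between the separate, relaxed molecules of the two sides at ωB97M-V/def2-TZVP//B3LYP-D3(BJ)/def2-SVP in the gas phase that comes to -46.2 kcal/mol. The blind forecast of -33.0 kcal/mol for the reaction energy in electronic energy between the separate, relaxed molecules of the two sides at ωB97M-V/def2-TZVP//B3LYP-D3(BJ)/def2-SVP in the gas phase was 13.2 kcal/mol too high.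

From where else can one count? The two partners form a complex, and from it the same saddle point stands as an 18.4 kcal/mol barrier in electronic energy above the complex of the two partners at ωB97M-V/def2-TZVP//B3LYP-D3(BJ)/def2-SVP in the gas phase.

What does the choice of level do on unchanged geometries? Side by side, with the saddle point and the minima on both sides kept as optimised at B3LYP-D3(BJ)/def2-SVP, the barrier in electronic energy above the separated molecules in the gas phase comes to 7.8 kcal/mol at B3LYP-D3(BJ)/def2-SVP, 18.0 kcal/mol at B3LYP/6-31G(d), 16.9 kcal/mol at ωB97X-D/def2-TZVP and 17.0 kcal/mol at ωB97M-V/def2-TZVP. Against the geometry's own level, going from B3LYP-D3(BJ)/def2-SVP to B3LYP/6-31G(d)//B3LYP-D3(BJ)/def2-SVP, in electronic energy in the gas phase, raises the barrier, counted from the separated molecules, by 10.2 kcal/mol. Likewise, going from B3LYP-D3(BJ)/def2-SVP to ωB97X-D/def2-TZVP//B3LYP-D3(BJ)/def2-SVP, in electronic energy in the gas phase, raises the barrier, counted from the separated molecules, by 9.1 kcal/mol.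

And a surrounding medium? For the one continuum of acetonitrile, going from the gas phase to a conductor-like polarizable continuum model of acetonitrile at B3LYP-D3(BJ)/def2-SVP, in electronic energy, raises the barrier, counted from the separated molecules, by 1.2 kcal/mol. For the other, going from the gas phase to the SMD (solvation model based on density) continuum model of acetonitrile at B3LYP-D3(BJ)/def2-SVP, in electronic energy, moves the barrier, counted from the separated molecules, by 0.6 kcal/mol, which counts as about the same. Toluene is the remaining case: going from the gas phase to the SMD (solvation model based on density) continuum model of toluene at B3LYP-D3(BJ)/def2-SVP, in electronic energy, moves the barrier, counted from the separated molecules, by 0.4 kcal/mol, which counts as about the same.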